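`COC(=O)C[C:9]#[N+:6][S-:4].C[CH:2]=[CH2:8]>>COC(=O)C[C:9]1=[N:6][S:4][C@H:2](C)[CH2:8]1`

`COC(=O)C[C:9]#[N+:6][S-:4].C=CC[CH:2]=[CH2:8]>>C=CC[C@@H:2]1[S:4][N:6]=[C:9](CC(=O)OC)[CH2:8]1`

One class holds both reactions shown: taken from left to right as drawn, either one is a 1,3-dipolar cycloaddition of a nitrile sulfide to an alkene.

Both reactions share one left-hand molecule, the nitrile sulfide, in which C9, N6 and S4 form a chain, with a positive formal charge on N6 and a negative one on S4, and C9 bears a methylene carbon linked to the ester group. The other left-hand molecule is, in each case, a terminal alkene, with C8 as the unsubstituted end and C2 as the substituted one. The right-hand side of each reaction is one molecule with a five-membered ring. Its ring atoms are C9, N6, S4, C2 and C8. The new bonds, in both reactions, are C9-C8 and S4-C2. C8-C2 drops to a single bond, C9-N6 is drawn as a double bond where the left-hand side has a triple bond, and the formal charges on N6 and S4 are gone. The one changed group is the substituent on C2. In the methyl member it is a methyl group, in the allyl member an allyl group. On both sides of each reaction that group is bonded directly to C2, an atom whose bonds change: an alkene carbon on the left-hand side, a ring carbon bonded to S4 on the right-hand side. In the allyl member the double bond of the group lies one carbon beyond the atom attached to C2.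

Only the level changes; the reaction energies stay electronic and in the gas phase; the same structures, those optimised at B3LYP-D3(BJ)/def2-SVP, are used at both levels; a difference of 1.0 kcal/mol or less is too close to call; above that, the lower reaction energy is the more negative or less positive one; either member's reaction energy is a difference between the separate, relaxed molecules of the two sides: right-hand side less left-hand side.

The methyl member's reaction energy at B3LYP-D3(BJ)/def2-SVP amounts to -49.0 kcal/mol, the allyl member's to -51.5 kcal/mol; the two differ by 2.5 kcal/mol, with the allyl member the lower.

The reaction energies at B3LYP-D3(BJ)/def2-TZVP are -45.4 kcal/mol (the methyl member) and -47.0 kcal/mol (the allyl member): a difference of 1.6 kcal/mol, and the allyl member lies lower.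

Subtracting the methyl member's reaction energy from the allyl member's gives the energy of a formal exchange: the allyl member's reaction forwards, the methyl member's backwards.

The methyl member's reaction energy shifts by +3.6 kcal/mol between B3LYP-D3(BJ)/def2-SVP and B3LYP-D3(BJ)/def2-TZVP; the allyl member's shifts by +4.5 kcal/mol; the difference reads -2.5 kcal/mol at B3LYP-D3(BJ)/def2-SVP and -1.6 kcal/mol at B3LYP-D3(BJ)/def2-TZVP and so changes by 0.9 kcal/mol.

Within the class (1,131 counted pairs from 621 reactions), the median sizes are 3.6 kcal/mol for the shift of a reaction energy and 0.5 kcal/mol for the change of a difference; in eight pairs out of ten the change stays at 1.1 kcal/mol or less; a lower member is named at B3LYP-D3(BJ)/def2-SVP in 879 pairs; at B3LYP-D3(BJ)/def2-TZVP that member stays lower in 820, gives way in none, and the call is too close in 59; that count includes this pair.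

In the case of one more pair from this class, the difference at B3LYP-D3(BJ)/def2-TZVP can be put equal to the one at B3LYP-D3(BJ)/def2-SVP, a rule that is off by 1.1 kcal/mol or less eight times out of ten; of the 879 ranked pairs the ranking survives in 820; the 0.5 kcal/mol of a difference compares with 3.6 kcal/mol for a reaction energy on its own: at least double; what is measured is the change of level, not the error of either level.

This pair's own difference changes by 0.9 kcal/mol between the two settings, within the rule's 1.1 kcal/mol; the allyl member stays the lower member, at B3LYP-D3(BJ)/def2-SVP and at B3LYP-D3(BJ)/def2-TZVP.

How often such an estimate holds was counted on some computed cases of the class; for further cases it may hold less often.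

On the same geometries the more reliable ωB97M-V/def2-TZVP gives reaction energies of -55.9 kcal/mol for the methyl member and -57.8 kcal/mol for the allyl member.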